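A: Take the step `[H]/N=C1\CC(C)[CH:8](C)[N:6]1C>>[H]/N=C1\C[C@H](C)[C-:8](C)[N@H+:6]1C` and look at the groups on the reacting atoms. C8 carries a methyl group and H8, and its other ring neighbour carries a second methyl group. N6 carries a third methyl group, and its other ring neighbour is the carbon with the exocyclic imine group.

B: How are C8 and N6 linked?

A: Directly, as ring neighbours. The drawn ring has five atoms.

B: And what changes?

A: H8 goes from carbon to nitrogen: N6-H8 forms, C8-H8 breaks. The drawn product has a formal negative charge on C8 and a formal positive charge on N6.

B: Where was the geometry found?

A: The saddle point and the minima on both sides were optimised at B3LYP-D3(BJ)/def2-SVP. Every other level here is a single point on those geometries.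

B: Then two things are open. How high is this barrier at that level, and what do the other levels give for the same saddle point?

A: For all that comes, energies are given in electronic energy at B3LYP-D3(BJ)/def2-SVP in the gas phase, unless something else is named, and a barrier is counted from the minimum at the reactant end of the path. For this hydrogen shift the calculation gives a barrier of 91.1 kcal/mol in electronic energy above the minimum at the reactant end of the path at B3LYP-D3(BJ)/def2-SVP in the gas phase.

B: And with the dispersion term left out, on those geometries?

A: That single point gives a barrier of 91.7 kcal/mol in electronic energy above the minimum at the reactant end of the path at B3LYP/def2-SVP//B3LYP-D3(BJ)/def2-SVP in the gas phase.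

B: A different functional and a different basis set?

A: Here the calculation has a barrier of 90.0 kcal/mol in electronic energy above the minimum at the reactant end of the path at M06-2X/def2-TZVP//B3LYP-D3(BJ)/def2-SVP in the gas phase.

B: Now the other end of the path. What lies between the two minima?

A: Start with a reaction energy in electronic energy between the minima at the two ends of the path at B3LYP-D3(BJ)/def2-SVP in the gas phase that comes to 79.0 kcal/mol. Next comes a reaction energy in electronic energy between the minima at the two ends of the path at B3LYP/def2-SVP//B3LYP-D3(BJ)/def2-SVP in the gas phase that comes to 80.3 kcal/mol. Then comes a reaction energy in electronic energy between the minima at the two ends of the path at M06-2X/def2-TZVP//B3LYP-D3(BJ)/def2-SVP in the gas phase that comes to 75.7 kcal/mol.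

B: Back to the barrier. What does the dispersion term do to it?

A: At B3LYP-D3(BJ)/def2-SVP, in electronic energy, the D3(BJ) dispersion term moves the barrier, counted from the minimum at the reactant end of the path, by 0.6 kcal/mol, which counts as about the same.

B: And the remaining level?

A: In electronic energy in the gas phase, the change from B3LYP-D3(BJ)/def2-SVP to M06-2X/def2-TZVP//B3LYP-D3(BJ)/def2-SVP lowers the barrier, counted from the minimum at the reactant end of the path, by 1.1 kcal/mol.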